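What does it take to split `O=[C:1]1[CH2:2][CH2:3][N:4]1C1CCC1` into `O=C=NC1CCC1` and `C=C`, and what does the transition state look like?

The forecaster reasoned that a strictly synchronous four-centre fragmentation should be thermally forbidden. The forecaster concluded that the transition state would be distinctly asynchronous.

Hold that thought and look at the drawing. The drawn molecule has a four-membered ring with a carbonyl group in it, and a cyclobutyl group stands on the ring nitrogen. Walking round that ring from the carbonyl carbon C1, you meet C2, C3 and N4, and N4 is bonded back to C1. C2-C1 and C3-N4 break. C2-C3 rises to a double bond, and so does N4-C1. The products are then two separate molecules.

As drawn, from left to right, this step is a [2+2] cycloreversion of a beta-lactam to an alkene and an isocyanate.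

Which of the two ring bonds should stretch more? The forecaster reasoned that stretching C2-C1 would let the carbonyl carbon begin to straighten toward the isocyanate geometry. The forecaster expected the nitrogen lone pair and the developing carbon-oxygen pi system to stabilise partial positive or radical character at C1. C3-N4 was expected to trail, since its cleavage would require the ring to open fully. The forecaster concluded that C2-C1 should be stretched considerably more than C3-N4 at the saddle point.

And the climb? The forecaster argued that the forbidden character of the path would govern the height of the barrier, together with the loss of amide conjugation along the way.

Where should the saddle point sit? The forecaster judged that it would be central, with one bond largely broken, the other partly stretched and product character present in the carbonyl fragment.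

Now let us go through the calculation, one question at a time, beginning with the energies. The level is ωB97M-V/def2-TZVP//B3LYP-D3(BJ)/def2-SVP in the gas phase and the energies are given in electronic energy, unless something else is named; a barrier is counted from the minimum at the reactant end of the path. The overall balance of the step comes to a 15.6 kcal/mol reaction energy in electronic energy between the minima at the two ends of the path at ωB97M-V/def2-TZVP//B3LYP-D3(BJ)/def2-SVP in the gas phase. The climb to the saddle point comes out as a barrier of 60.3 kcal/mol in electronic energy above the minimum at the reactant end of the path at ωB97M-V/def2-TZVP//B3LYP-D3(BJ)/def2-SVP in the gas phase. The blind forecast of 55.0 kcal/mol for the barrier in electronic energy above the minimum at the reactant end of the path at ωB97M-V/def2-TZVP//B3LYP-D3(BJ)/def2-SVP in the gas phase was 5.3 kcal/mol too low.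

Now take the two ring bonds, one at a time. The optimised reactant has C2-C1 measuring 1.54 Å at the reactant end of the path. The saddle point has C2-C1 measuring 1.94 Å at the transition state. The forecast of 2.20 Å for C2-C1 was 0.26 Å too long.

Across the ring, the optimised reactant has C3-N4 measuring 1.47 Å at the reactant end of the path. The saddle point shows C3-N4 measuring 2.22 Å at the transition state. The forecast of 1.90 Å for C3-N4 was 0.32 Å too short.

What remains is the look of the transition state itself. The path runs in one stage. Lengths give one view of the saddle point, and bond orders and charges give another: the charges are IAO charges and the bond orders are of Wiberg's kind, in the IAO basis, at B3LYP-D3(BJ)/def2-SVP.

The charges come next, each atom in the reactant and then at the saddle point. The nitrogen carries -0.19 e on N4 at the reactant end of the path and -0.41 e on N4 at the transition state. The methylene end joined to C1 carries -0.31 e on C2 at the reactant end of the path and -0.36 e on C2 at the transition state. The methylene end joined to N4 carries -0.13 e on C3 at the reactant end of the path and -0.09 e on C3 at the transition state.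

Turning to the bonds, the saddle point has C2-C1 with a bond order of 0.42 and C3-N4 with a bond order of 0.23. Beside them stand C2-C3 with a bond order of 1.43 and N4-C1 with a bond order of 1.56. The two breaking bonds share a synchronicity of 0.84 at the transition state.

Now set each ring bond against its destination. For the carbon-carbon bond, C2-C1 has covered 55% of the way to its product bond order at the transition state. For the carbon-nitrogen bond, C3-N4 has covered 76% of the way to its product bond order. C3-N4 is further along than C2-C1 at the transition state, and on average the two breaking bonds stand at 66% of their change in bond order at the transition state. The blind forecast that the transition state would be central does not hold: the saddle point is late.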